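`C/[CH:6]=[S+:2]/[O-:1].C[C:5]#[C:4]c1ccoc1`

The ring to watch has five atoms at the saddle point: O1, S2 and C6 of the sulfine, C4 and C5 of the alkyne, in `C/[CH:6]=[S+:2]/[O-:1].C[C:5]#[C:4]c1ccoc1>>C[C@H:6]1[S:2][O:1][C:4](c2ccoc2)=[C:5]1C`.

As drawn, from left to right, this step is a 1,3-dipolar cycloaddition of a sulfine (a thiocarbonyl oxide) to an alkyne.

Notes on the left side. C6 carries a methyl group and a hydrogen and is double-bonded to S2. S2 bears the positive charge, and O1, attached to S2, bears the negative one. In the alkyne, the triple bond joins C5, which carries a methyl group, to C4, which carries the furan ring.

Two bonds form: C6-C5 and O1-C4. C6 and O1 are the two ends of the three-atom unit, so the alkyne carbons bridge them and a ring closes. C6-S2 drops to a single bond. C4-C5 is drawn triple on the left and double on the right. In the product as drawn, O1 sits on the carbon with the furan ring, C6 is bonded to the carbon with the methyl group, and the charges on S2 and O1 are gone.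

The saddle point and the minima on both sides were optimised at B3LYP-D3(BJ)/def2-SVP in the gas phase. Every other level here is a single point on those geometries. How high is the barrier? What does each single point give for this saddle point, and how far does each number lie from the one at the geometry's own level?

One convention for all that comes: barriers are counted from the separated molecules; unless something else is named they are given in electronic energy, in the gas phase, at B3LYP-D3(BJ)/def2-SVP. For this saddle point the calculation has a 12.8 kcal/mol barrier in electronic energy above the separated molecules at B3LYP-D3(BJ)/def2-SVP in the gas phase. The single points begin with a 21.0 kcal/mol barrier in electronic energy above the separated molecules at B3LYP/6-31G(d)//B3LYP-D3(BJ)/def2-SVP in the gas phase. Next comes a 12.8 kcal/mol barrier in electronic energy above the separated molecules at PBE0-D3(BJ)/def2-SVP//B3LYP-D3(BJ)/def2-SVP in the gas phase. The last entry is an 18.5 kcal/mol barrier in electronic energy above the separated molecules at ωB97X-D/def2-SVP//B3LYP-D3(BJ)/def2-SVP in the gas phase.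

Now the step as a whole, with the levels in that order. The starting entry is a reaction energy in electronic energy between the separate, relaxed molecules of the two sides at B3LYP-D3(BJ)/def2-SVP in the gas phase that comes to -60.8 kcal/mol. The single points begin with a reaction energy in electronic energy between the separate, relaxed molecules of the two sides at B3LYP/6-31G(d)//B3LYP-D3(BJ)/def2-SVP in the gas phase that comes to -51.1 kcal/mol. Next comes a reaction energy in electronic energy between the separate, relaxed molecules of the two sides at PBE0-D3(BJ)/def2-SVP//B3LYP-D3(BJ)/def2-SVP in the gas phase that comes to -67.6 kcal/mol. The last entry is a reaction energy in electronic energy between the separate, relaxed molecules of the two sides at ωB97X-D/def2-SVP//B3LYP-D3(BJ)/def2-SVP in the gas phase that comes to -65.2 kcal/mol.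

Back to the saddle point, taking each single point against the geometry's own level, one at a time. To begin, in electronic energy in the gas phase, the change from B3LYP-D3(BJ)/def2-SVP to B3LYP/6-31G(d)//B3LYP-D3(BJ)/def2-SVP raises the barrier, counted from the separated molecules, by 8.2 kcal/mol. For the next one, in electronic energy in the gas phase, the change from B3LYP-D3(BJ)/def2-SVP to PBE0-D3(BJ)/def2-SVP//B3LYP-D3(BJ)/def2-SVP moves the barrier, counted from the separated molecules, by 0.0 kcal/mol, which counts as about the same. For the last, in electronic energy in the gas phase, the change from B3LYP-D3(BJ)/def2-SVP to ωB97X-D/def2-SVP//B3LYP-D3(BJ)/def2-SVP raises the barrier, counted from the separated molecules, by 5.6 kcal/mol. Outside that comparison, ωB97M-V/def2-TZVP, which benchmarks usually find more accurate, gives this step a barrier of 23.3 kcal/mol and a reaction energy of -49.5 kcal/mol on the same geometries.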